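Let us put the step on the board, with every reacting atom labelled: `c1ccc(-[c:8]2[c:4]([O:2][CH2:11][CH:7]=[CH2:3])cc[cH:10][cH:9]2)nc1>>C1=C[CH:10]=[CH:9][C@:8](c2ccccn2)([CH2:3][CH:7]=[CH2:11])[C:4]1=[O:2]`. The forecaster pictured the allyl group passing from O2 to the neighbouring ring carbon C8 through a cyclic arrangement of six atoms. As drawn, from left to right, this step is a Claisen-type [3,3]-sigmatropic rearrangement of an allyl vinyl or allyl aryl ether, sulfide or amine.

Now we read the drawing slowly. In the reactant, O2 stands on C4 of a benzene ring and carries the allyl chain C11, C7, C3, with the double bond between C7 and C3. C8 is the ring neighbour of C4 and bears the pyridyl group. In the product, C8 holds both the pyridyl group and the allyl chain, now attached through C3, and C4 carries O2 as a carbonyl group in a cyclohexadienone ring. So C8-C3 forms and O2-C11 breaks. On the drawing, C4-O2 rises to a double bond, C11-C7 rises to a double bond and C7-C3 drops to a single bond.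

The forecaster reasoned that the pyridyl group on C8 would stop the product from losing a proton and regaining its benzene ring. It reasoned that the step should therefore be markedly endothermic, with a later transition state and a raised barrier. The forecaster assumed that the boat arrangement of the six atoms would cost extra through eclipsing with the pyridyl group. The forecaster reasoned that both costs would stack on top of the barrier of a plain case. The forecaster expected the forming C8-C3 bond to be long at the transition state and the breaking O2-C11 bond to be only moderately stretched. The forecaster judged that bond making and bond breaking would be about equally far on. The forecaster concluded that any lean toward the product would be too weak to count, and that the transition state would be central.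

Let us turn to the energy, with one note for the board: the setting, unless another is named: electronic energy, ωB97M-V/def2-TZVP//B3LYP-D3(BJ)/def2-SVP, the gas phase, with a barrier measured from the minimum at the reactant end of the path. How high is the climb? One set of structures, the saddle point and the minima on both sides as optimised at B3LYP-D3(BJ)/def2-SVP, gives a barrier in electronic energy above the minimum at the reactant end of the path in the gas phase of 33.0 kcal/mol at B3LYP-D3(BJ)/def2-SVP, 40.8 kcal/mol at M06-2X/6-311+G(d,p), 43.1 kcal/mol at M06-2X/6-31G(d), 41.9 kcal/mol at ωB97X-D/def2-SVP and 41.0 kcal/mol at ωB97M-V/def2-TZVP. The blind forecast of 36.0 kcal/mol for the barrier in electronic energy above the minimum at the reactant end of the path at ωB97M-V/def2-TZVP//B3LYP-D3(BJ)/def2-SVP in the gas phase proved 5.0 kcal/mol too low. The step as drawn comes with a reaction energy that comes to 10.6 kcal/mol in electronic energy between the minima at the two ends of the path at ωB97M-V/def2-TZVP//B3LYP-D3(BJ)/def2-SVP in the gas phase. What lies between the two ends of the path? The path runs in one stage.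

What does a surrounding continuum do to the barrier? At B3LYP-D3(BJ)/def2-SVP, in electronic energy, the SMD (solvation model based on density) continuum model of toluene in place of the gas phase moves the barrier, counted from the reactant at its lowest located minimum, by 0.3 kcal/mol: the two values count as about the same. At B3LYP-D3(BJ)/def2-SVP, in electronic energy, the SMD (solvation model based on density) continuum model of acetonitrile in place of the gas phase moves the barrier, counted from the reactant at its lowest located minimum, by 0.7 kcal/mol: the two values count as about the same.

Now we go to the geometry, taking the new bond first. For this bond we have C8-C3 at 1.59 Å at the product end of the path and C8-C3 at 2.33 Å at the transition state. The forecast of 2.20 Å for C8-C3 proved 0.13 Å too short, which counts as a hit. The breaking bond comes with O2-C11 at 1.43 Å at the reactant end of the path and O2-C11 at 2.37 Å at the transition state. The forecast of 1.98 Å for O2-C11 proved 0.39 Å too short.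

How far has each bond come? For our bookkeeping, bond orders are Wiberg bond orders in the IAO basis and charges are IAO charges, at B3LYP-D3(BJ)/def2-SVP. The two bonds at the centre of the question show C8-C3 with a bond order of 0.31 at the transition state and O2-C11 with a bond order of 0.17. Around the cyclic array we read C4-O2 with a bond order of 1.50, C11-C7 with a bond order of 1.59 and C7-C3 with a bond order of 1.40. Inside the ring that loses its benzene pattern we find C8-C4 with a bond order of 1.12, C9-C8 with a bond order of 1.24 and C10-C9 with a bond order of 1.58.

We look at the oxygen next, setting side by side a charge of -0.37 e on O2 at the reactant end of the path and a charge of -0.48 e on O2 at the transition state. For the allyl carbon bonded to it in the reactant, the calculation has a charge of -0.04 e on C11 at the reactant end of the path and a charge of -0.17 e on C11 at the transition state.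

Let us put the bond orders on a common scale. C8-C3 has made 34% of its change in bond order, while O2-C11 has made 82% of its change in bond order. Bond breaking is thus ahead of bond making, contrary to the forecaster's guess that they would be about equally far on. Along the path C8-C3 lags behind O2-C11. The two forming and breaking bonds have made 58% of their change in bond order on average at the transition state, with a synchronicity of 0.59 at the transition state. The blind forecast that the transition state would be central holds: this is a central transition state.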